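`C[N:5]([CH:8]=[O:4])[Si:7](C)(C)C>>C/[N:5]=[CH:8]/[O:4][Si:7](C)(C)C`

`COC[C:8](=[O:4])[N:5](C)[Si:7](C)(C)C>>COC/[C:8]([O:4][Si:7](C)(C)C)=[N:5]\C`

Each of the two reactions drawn here, read from left to right, is a 1,3-shift of a silyl group from nitrogen to oxygen.

Note to self, starting with what stays the same: both reactants have the same reacting core, an amide unit in which C8 carries a double bond to O4 and a single bond to N5. N5 also holds a methyl group and Si7, the silicon of a trimethylsilyl group. Bond changes, for both reactions: the Si7-O4 bond forms and the Si7-N5 bond breaks. In the same step, N5-C8 rises to a double bond and C8-O4 drops to a single bond. The one group that is changed sits on C8. The hydrogen member has a hydrogen there, which makes its reactant a formamide with silicon on nitrogen. The methoxymethyl member has a methoxymethyl group there, attached through its methylene carbon. C8 neither gains nor loses a bonded neighbour: it stands between N5 and O4, the two atoms that exchange Si7, and the changed group is attached directly to it. Each product is a silyl imidate, with the trimethylsilyl group on O4 and the methyl group still on N5.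

The numbers compared are electronic energies at B3LYP-D3(BJ)/def2-SVP; either member's barrier starts from the reactant at its lowest located minimum; both media use one set of geometries, optimised in the gas phase; two barriers that lie 1.0 kcal/mol or less apart count as too close to call.

In the gas phase one finds a barrier of 21.4 kcal/mol for the hydrogen member and of 17.9 kcal/mol for the methoxymethyl member, a gap of 3.5 kcal/mol with the methoxymethyl member as the lower.

The barriers in a conductor-like polarizable continuum model of toluene are 22.0 kcal/mol for the hydrogen member and 18.3 kcal/mol for the methoxymethyl member: the methoxymethyl member has the lower barrier, by 3.7 kcal/mol.

Between the gas phase and the conductor-like model of toluene the two barriers move by +0.6 kcal/mol (the hydrogen member) and +0.4 kcal/mol (the methoxymethyl member): the gap (the methoxymethyl member's barrier less the hydrogen member's) goes from -3.5 kcal/mol to -3.7 kcal/mol and so moves by 0.2 kcal/mol.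

Among 244 counted pairs that 171 reactions of the class form, by size, the median move is 0.4 kcal/mol for a barrier and 0.1 kcal/mol for a gap, and eight gaps of ten move by 0.3 kcal/mol or less; of the 162 pairs whose gap is called in the gas phase, the order in the conductor-like model of toluene is the same in 155, the reverse in none and too close to call in 7; this pair is one of those counted.

When a further pair of the class is taken up, what the gap is in the gas phase serves as the estimate in the conductor-like model of toluene, and eight of ten stay within 0.3 kcal/mol of that; against a gap's 0.1 kcal/mol, a barrier's own median move is 0.4 kcal/mol: twice as much or more; how true the continuum model is lies outside these numbers.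

For this pair the gap's move is 0.2 kcal/mol: within the 0.3 kcal/mol that covers eight cases of ten; the order of the two holds, with the methoxymethyl member the lower in the gas phase as in the conductor-like model of toluene.

How often such an estimate holds was counted on some computed cases of the class; for further cases it may hold less often.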